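What the forecaster could see were the structures, the bonds that change, the level and the medium; it saw no number of the calculation. The reaction as drawn is `C[N+:2](=[CH2:1])[N-:4]C(=O)C(F)(F)F.CC(=O)N[CH:8]=[CH2:3]>>CC(=O)N[C@@H:8]1[CH2:1][N:2](C)[N:4](C(=O)C(F)(F)F)[CH2:3]1`. The step drawn here, read from left to right, is a 1,3-dipolar cycloaddition of an azomethine imine to an alkene. Partner A is `[CH2:1]=[N+:2](C)[N-:4]C(=O)C(F)(F)F`, which bears C1, N2 and N4, and partner B is `[CH2:3]=[CH:8]NC(C)=O`, which bears C3 and C8.

In partner A, N2 carries a methyl group and the formal positive charge, C1 is a methylene end doubly bonded to N2, and N4 carries the formal negative charge and a trifluoroacetyl group. In partner B, C8 carries the acetamido group through its nitrogen and is doubly bonded to the methylene carbon C3. C1-C8 forms and N4-C3 forms in the same step. C1-N2 drops to a single bond, and C8-C3 drops to a single bond. The product contains a five-membered ring with two neighbouring nitrogen atoms. The path treated here is the endo one, with the acetamido group as the reference group.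

The forecaster reasoned that the acetamido nitrogen would donate into the alkene, which would make C3 the electron-rich end. It thought that the trifluoroacetyl group would pull charge from N4 and make the dipole a good electrophile. C1 should remain the more electrophilic end of the dipole. Because C3 would pair with N4 and not with C1, the two new bonds were expected to form to fairly even degrees. C1-C8 should be somewhat further on, since it would join a good electrophile to a moderately nucleophilic carbon. N4-C3 should trail slightly, since the acylated nitrogen was expected to be a reluctant nucleophile. The forecaster judged that the entropy cost of ordering two partners into a cyclic array would weigh on the barrier from the complex. It expected the intrinsic climb of the ring closure to add to that cost. It concluded that the transition state would be central.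

Now the climb from the complex. The setting, unless another is named: free energy (low modes after Grimme, 1 atm), ωB97X-D/def2-TZVP//B3LYP-D3(BJ)/def2-SVP, the gas phase, with a barrier measured from the complex of the two partners. The calculation gives a barrier that comes to 21.2 kcal/mol in free energy (low modes after Grimme, 1 atm) above the complex of the two partners at ωB97X-D/def2-TZVP//B3LYP-D3(BJ)/def2-SVP in the gas phase. The blind forecast of 22.0 kcal/mol for the barrier in free energy (low modes after Grimme, 1 atm) above the complex of the two partners at ωB97X-D/def2-TZVP//B3LYP-D3(BJ)/def2-SVP in the gas phase was 0.8 kcal/mol too high, which counts as a hit. For the whole step the same treatment assigns a reaction energy of -27.2 kcal/mol in free energy (low modes after Grimme, 1 atm) between the minima at the two ends of the path at ωB97X-D/def2-TZVP//B3LYP-D3(BJ)/def2-SVP in the gas phase.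

What does the saddle point look like? It has a single imaginary frequency of 378i cm-1, and along the path the bonds change in one stage. Of the stretching of the two forming bonds in the imaginary mode, C1-C8 makes up 71%. The two forming bonds can now be read one at a time. The optimised transition state has C1-C8 measuring 2.14 Å at the transition state. The forecast of 2.22 Å for C1-C8 was 0.08 Å too long, which counts as a hit. The same structure has N4-C3 measuring 2.20 Å. The forecast of 2.40 Å for N4-C3 was 0.20 Å too long. The closed ring has C1-C8 measuring 1.54 Å at the product end of the path and N4-C3 measuring 1.48 Å.

How far have the bonds come at the saddle point? By bond order is meant the Wiberg bond order in the IAO basis, by charge the IAO charge, at B3LYP-D3(BJ)/def2-SVP. The computed structure has C1-C8 with a bond order of 0.40 at the transition state and N4-C3 with a bond order of 0.32. The two bonds drawn double in the partners stand at C1-N2 with a bond order of 1.36 and C8-C3 with a bond order of 1.48. Against the full change of the step, C1-C8 has made 41% of its change in bond order, and N4-C3 has made 33% of its change in bond order. On average the two forming bonds stand at 37% of their change in bond order. The blind forecast that the transition state would be central does not hold: this is an early transition state.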